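The trifluoromethyl member is drawn as `COC(=O)[C:5]1=[C:9](C(F)(F)F)[N:7](C)[C:6](=[O:2])[C:4]1=O>>COC(=O)[C:5](/[C:9](C(F)(F)F)=[N:7]/C)=[C:4]=O.[C-:6]#[O+:2]` and the phenoxy member as `COC(=O)[C:5]1=[C:9](Oc2ccccc2)[N:7](C)[C:6](=[O:2])[C:4]1=[O:10]>>COC(=O)[C:5](/[C:9](Oc1ccccc1)=[N:7]/C)=[C:4]=[O:10].[C-:6]#[O+:2]`. One class holds both reactions shown: taken from left to right as drawn, either one is a loss of carbon monoxide from a pyrrole-2,3-dione to an imidoylketene.

The single change between the two structures is the group on C9: the trifluoromethyl member carries a trifluoromethyl group there, bound through its carbon, and the phenoxy member carries a phenoxy group, bound through its oxygen. The left-hand side of each reaction holds one molecule, with a five-membered ring of C4, C5, C9, N7 and C6. C4 and C6 are ring carbonyl carbons, with O2 as the oxygen on C6; C5 carries a methyl ester group, N7 carries a methyl group, and C5 and C9 share the ring's double bond. The right-hand side holds two molecules: an open-chain imidoylketene and carbon monoxide, which consists of C6 and O2, with a formal negative charge on C6 and a formal positive charge on O2. In both members, the N7-C6 bond and the C6-C4 bond break, so the right-hand side has no five-membered ring. The C5-C9 bond drops to a single bond. The N7-C9 bond rises to a double bond, and so does the C4-C5 bond. The C6-O2 bond rises to a triple bond. On both sides the changed group stands on C9, an atom of the N7-C9 and C5-C9 bonds, and C9 is a neighbour of N7, one end of the N7-C6 bond.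

A reaction energy is, for both members, the difference between the separate, relaxed molecules of the two sides, left-hand side subtracted from right-hand side; neither the kind of energy nor the level changes: each number is an electronic reaction energy at B3LYP-D3(BJ)/def2-SVP; lower means further towards the negative; at 1.0 kcal/mol or less apart, two reaction energies are too close to call; in the solvent model no structure is relaxed again: reactants and products stand as optimised in the gas phase. The trifluoromethyl member has a reaction energy of 35.2 kcal/mol in the gas phase, the phenoxy member one of 36.7 kcal/mol: the trifluoromethyl member is lower in reaction energy by 1.5 kcal/mol. In a conductor-like polarizable continuum model of acetonitrile, 38.9 kcal/mol is computed as the reaction energy of the trifluoromethyl member, 42.4 kcal/mol as that of the phenoxy member: a difference of 3.5 kcal/mol, and the trifluoromethyl member lies lower. On paper, the phenoxy member's reaction forwards and the trifluoromethyl member's backwards add up to an exchange, whose energy is the phenoxy member's reaction energy less the trifluoromethyl member's. The trifluoromethyl member's reaction energy shifts by +3.7 kcal/mol between the gas phase and the conductor-like model of acetonitrile; the phenoxy member's shifts by +5.7 kcal/mol; with its sign, the difference is +1.5 kcal/mol before and +3.5 kcal/mol after the change, 2.0 kcal/mol apart. Within the class (202 counted pairs from 139 reactions), a pair's difference changes by a median of 0.7 kcal/mol, against 4.5 kcal/mol for a reaction energy alone, both as sizes; in eight pairs out of ten the change is 1.6 kcal/mol or less; ranking is possible in the gas phase for 150 pairs: in the conductor-like model of acetonitrile the ranking comes out the same in 135, opposite in none, too close to call in 15; this pair is part of that count. Looking ahead to the next pair of this class, take the difference as it stands in the gas phase and use that value in the conductor-like model of acetonitrile: eight pairs out of ten stay within 1.6 kcal/mol; the lower member stays the lower in 135 of 150 pairs that can be ranked; the 0.7 kcal/mol of a difference compares with 4.5 kcal/mol for a reaction energy on its own: at least double; the accuracy of the continuum model is not what these counts test. This pair: a change of 2.0 kcal/mol in the difference, outside the 1.6 kcal/mol that covers eight pairs in ten; and the trifluoromethyl member keeps the lower reaction energy from the gas phase to the conductor-like model of acetonitrile.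

How often such an estimate holds was counted on some computed cases of the class; for further cases it may hold less often.

On the same geometries the more reliable ωB97M-V/def2-TZVP gives gas-phase reaction energies of +24.4 kcal/mol for the trifluoromethyl member and +26.6 kcal/mol for the phenoxy member.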